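In `C/[C:9](C1OCCO1)=[S+:3]\[O-:5]`, C9 carries a methyl group and a cyclic acetal group and is double-bonded to S3, and S3 bears O5. S3 has a formal positive charge and O5 a formal negative charge. The partner `[CH:2]#[CH:6]` has only hydrogen on C2 and C6, which are joined by a triple bond. The reaction as drawn is `C/[C:9](C1OCCO1)=[S+:3]\[O-:5].[CH:2]#[CH:6]>>C[C@:9]1(C2OCCO2)[S:3][O:5][CH:6]=[CH:2]1`. As drawn, from left to right, this step is a 1,3-dipolar cycloaddition of a sulfine (a thiocarbonyl oxide) to an alkyne. Two bonds form, C9-C2 and O5-C6, and C9-S3 drops to a single bond. The product ring holds five atoms, C9, S3, O5, C6 and C2, with a double bond between C2 and C6.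

The forecaster reasoned that unsubstituted acetylene would favour neither terminus electronically. It reasoned that the distortion needed to bend the alkyne and the sulfine would mainly set the barrier. The groups on C9 should raise the transition state somewhat, since C9 would become a tetrahedral carbon. Orbital overlap should benefit from a soft, polarizable sulfine. The forecaster expected a clearly downhill reaction, since a triple bond would give way to a ring double bond and two new sigma bonds. It reasoned that the ring sulfur-oxygen single bond would be comparatively weak, and that the ring around the quaternary carbon would also cost energy. It judged the reaction less downhill than additions that form two strong carbon-carbon bonds.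

The first question is how high the saddle point lies. Unless something else is named, an energy here is an electronic energy at ωB97M-V/def2-TZVP on geometries from B3LYP-D3(BJ)/def2-SVP in the gas phase, and a barrier is counted from the separated molecules. The calculation finds a barrier of 24.7 kcal/mol in electronic energy above the separated molecules at ωB97M-V/def2-TZVP//B3LYP-D3(BJ)/def2-SVP in the gas phase. The blind forecast of 21.0 kcal/mol for the barrier in electronic energy above the separated molecules at ωB97M-V/def2-TZVP//B3LYP-D3(BJ)/def2-SVP in the gas phase lies 3.7 kcal/mol under the calculated value.

The same geometries can be taken through other levels. The barrier in electronic energy above the separated molecules in the gas phase, always with the saddle point and the minima on both sides as optimised at B3LYP-D3(BJ)/def2-SVP, comes to 14.7 kcal/mol at B3LYP-D3(BJ)/def2-SVP, 14.2 kcal/mol at B3LYP-D3(BJ)/6-31G(d), 22.5 kcal/mol at B3LYP-D3(BJ)/def2-TZVP, 20.4 kcal/mol at M06-2X/6-311+G(d,p) and 24.7 kcal/mol at ωB97M-V/def2-TZVP. Each of these values can also be read against the level of the geometries. First, set against B3LYP-D3(BJ)/def2-SVP, B3LYP-D3(BJ)/6-31G(d)//B3LYP-D3(BJ)/def2-SVP moves the barrier, counted from the separated molecules, by 0.5 kcal/mol, which counts as about the same, both in electronic energy in the gas phase. Next, set against B3LYP-D3(BJ)/def2-SVP, B3LYP-D3(BJ)/def2-TZVP//B3LYP-D3(BJ)/def2-SVP raises the barrier, counted from the separated molecules, by 7.7 kcal/mol, both in electronic energy in the gas phase. Finally, set against B3LYP-D3(BJ)/def2-SVP, M06-2X/6-311+G(d,p)//B3LYP-D3(BJ)/def2-SVP raises the barrier, counted from the separated molecules, by 5.6 kcal/mol, both in electronic energy in the gas phase.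

The step leads on to the ring product. The path has a -48.2 kcal/mol reaction energy in electronic energy between the minima at the two ends of the path at ωB97M-V/def2-TZVP//B3LYP-D3(BJ)/def2-SVP in the gas phase. It also shows a -57.6 kcal/mol reaction energy in electronic energy between the minima at the two ends of the path at B3LYP-D3(BJ)/def2-SVP in the gas phase. The calculation reports a -53.0 kcal/mol reaction energy in electronic energy between the separate, relaxed molecules of the two sides at ωB97M-V/def2-TZVP//B3LYP-D3(BJ)/def2-SVP in the gas phase. The blind forecast of -33.0 kcal/mol for the reaction energy in electronic energy between the separate, relaxed molecules of the two sides at ωB97M-V/def2-TZVP//B3LYP-D3(BJ)/def2-SVP in the gas phase lies 20.0 kcal/mol over the calculated value.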